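`c1ccc([C:4]#[N+:2][CH2-:1])cc1.Brc1ccc([C:6]#[CH:8])cc1>>Brc1ccc([C:6]2=[CH:8][C:4](c3ccccc3)=[N:2][CH2:1]2)cc1`

`[CH:4]#[N+:2][CH2-:1].Brc1ccc([C:6]#[CH:8])cc1>>Brc1ccc([C:6]2=[CH:8][CH:4]=[N:2][CH2:1]2)cc1`

Read from left to right, both reactions drawn here are of one class: each is a 1,3-dipolar cycloaddition of a nitrile ylide to an alkyne.

Both reactions use the same alkyne, a benzene ring with bromine at one position and an ethynyl group at the opposite position. Its inner carbon C6 is bonded to that ring, and its terminal carbon C8 bears a hydrogen. Both also use the same ylide skeleton: a methylene end, C1, with a formal negative charge, is bonded to N2, which has a formal positive charge and is triply bonded to C4.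

In the phenyl member and the hydrogen member alike, two bonds form, C4-C8 and C1-C6. C8-C6 drops to a double bond, and the triple bond of the ylide between nitrogen and carbon becomes a double bond. The drawing shows no bond breaking outright.

The one group that is changed stands on C4: a phenyl group in the phenyl member, a hydrogen atom in the hydrogen member. C4 gains a bond, so the varied group stands directly on a reacting atom, and it stays on C4 in the product.

Each product is a five-membered ring of four carbons and one nitrogen. The ring runs through C1, N2, C4, C8 and C6, with double bonds between N2 and C4 and between C8 and C6, and with C1 as a methylene carbon. The bromine-bearing benzene ring stays on C6.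

Two barriers that lie 1.0 kcal/mol or less apart count as too close to call; the energies in both media rest on the geometries optimised in the gas phase; both members' barriers are counted from the separated molecules; every barrier below is an electronic energy at B3LYP-D3(BJ)/def2-SVP.

The barriers in the gas phase are 4.1 kcal/mol for the phenyl member and 5.6 kcal/mol for the hydrogen member, a gap of 1.5 kcal/mol with the phenyl member as the lower.

For the phenyl member the barrier in a conductor-like polarizable continuum model of toluene is 4.7 kcal/mol, for the hydrogen member it is 6.7 kcal/mol; the phenyl member's is the lower by 2.0 kcal/mol.

The barriers move by +0.6 kcal/mol for the phenyl member and by +1.1 kcal/mol for the hydrogen member between the gas phase and the conductor-like model of toluene; with its sign, as the hydrogen member's barrier less the phenyl member's, the gap reads +1.5 kcal/mol and then +2.0 kcal/mol: a move of 0.5 kcal/mol.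

Taking the counted pairs of the class together, 136 pairs of 153 reactions, barriers move by 1.0 kcal/mol in the median, gaps by 0.3 kcal/mol, each taken without its sign; in eight of ten pairs the gap moves by 0.5 kcal/mol at most; among the 99 pairs with a called gap in the gas phase the order is the same in the conductor-like model of toluene for 94, the other way round for none and too close to call for 5; this pair is one of those counted.

Where a further pair of the class comes in, take the gap in the gas phase as the estimate of the gap in the conductor-like model of toluene, usually to within 0.5 kcal/mol; against a gap's 0.3 kcal/mol, a barrier's own median move is 1.0 kcal/mol: twice as much or more; what is counted is how the change of medium carries through a pair, not the error of the continuum model.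

This pair's own move of the gap, 0.5 kcal/mol, lies within the 0.5 kcal/mol of eight in ten; the phenyl member has the lower barrier in the gas phase and in the conductor-like model of toluene alike: the order holds.

How often such an estimate holds was counted on some computed cases of the class; for further cases it may hold less often.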